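In `[cH:3]1[cH:8][n:7][n:9][cH:11][n:5]1.C[Se][CH:2]=[CH2:4]>>C[Se][C@H:2]1[C@H:8]2[CH:3]=[N:5][C@H:11]([N:9]=[N:7]2)[CH2:4]1`, C8-C2 and C11-C4 are the two new bonds to be made, and the seven other changes are changes of bond order. As drawn, from left to right, this step is a Diels-Alder reaction of an azine with an alkene. The azine `[cH:3]1[cH:8][n:7][n:9][cH:11][n:5]1` is a six-membered ring drawn with aromatic bonds, and its atoms run C3, C8, N7, N9, C11, N5 and back to C3. Its three nitrogen atoms are N5, N7 and N9, with N7 and N9 adjacent and N5 alone between C3 and C11. Each of the three ring carbons carries one hydrogen and no other group. C8 and C11 face each other across the ring, and these two carbons take up the alkene. The alkene `[CH2:4]=[CH:2][Se]C` has two unlike ends: C2 carries one hydrogen and a methylseleno group, and C4 is a methylene end with two hydrogens. As labelled, the selenium-bearing C2 is joined to C8, the ring carbon flanked by C3 and N7, and C4 is joined to C11, the ring carbon flanked by N9 and N5. In the alkene, C2-C4 drops to a single bond. In the ring, C8-N7, N9-C11, C3-C8 and C11-N5 each drop to a single bond, while N7-N9 and C3-N5 each rise to a double bond. The product is a bicycle with C8 and C11 as bridgeheads, each still bearing its hydrogen, linked by three two-atom bridges: N7-N9, C3-N5 and C2-C4. C2 now bears the methylseleno group and one hydrogen, and C4 two hydrogens. Both barriers are electronic energies in the gas phase, counted from the separated molecules, on geometries from B3LYP-D3(BJ)/def2-SVP. The barrier of this step: 26.1 kcal/mol at B3LYP/def2-SVP; 15.9 kcal/mol at B3LYP-D3(BJ)/def2-SVP; the move, -10.2 kcal/mol. Eight of ten of the 221 steps of its class computed alike show a move between -12.2 kcal/mol and -9.5 kcal/mol, with a median of -10.9 kcal/mol: this step lies inside that span. For a next step of this class computed alike: add the class's median to the barrier at B3LYP/def2-SVP and allow for 1.4 kcal/mol: so near the sum came to the barrier at B3LYP-D3(BJ)/def2-SVP in eight of ten or more of these steps. For this step too the sum came within the allowance: 15.2 kcal/mol, 0.7 kcal/mol from its barrier at B3LYP-D3(BJ)/def2-SVP.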